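Groups at the reacting atoms come first, straight from `FC(F)[C:7]#[N+:3][S-:8].CN(c1ccccc1)[C:5]#[N:4]>>CN(c1ccccc1)[c:5]1[s:8][n:3][c:7](C(F)F)[n:4]1`. On the left, `FC(F)[C:7]#[N+:3][S-:8]` has a difluoromethyl group on C7, a carbon with one hydrogen and two fluorines. C7 is triply bonded to N3, which has the formal plus charge. S8 is attached to N3 and has the formal minus charge. The reacting atoms of this molecule are therefore a chain of three: C7, N3, S8. Its partner `CN(c1ccccc1)[C:5]#[N:4]` has a cyano group, with C5 triply bonded to N4. C5 is attached to an amine nitrogen that also has a methyl group and a phenyl ring. N4 is terminal and is bonded to C5 alone. The step drawn here, read from left to right, is a 1,3-dipolar cycloaddition of a nitrile sulfide to a nitrile.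

Two bonds form: C7-N4 and S8-C5. So C7, the carbon end of the three-atom chain, is bonded to the nitrile nitrogen N4 in the product, and S8, the chain's other end, is bonded to the nitrile carbon C5. C7-N3 and N4-C5 are the two triple bonds on the left, and neither is triple on the right. The product `CN(c1ccccc1)[c:5]1[n:4][c:7](C(F)F)[n:3][s:8]1` is neutral as drawn and has a new five-membered ring of one sulfur, two nitrogens and two carbons. In it, C7 bears the difluoromethyl group and stands between N3 and N4, while C5 bears the amine nitrogen and stands between N4 and S8. The methyl group, the phenyl ring and the two fluorines are drawn the same on both sides.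

Both barriers are electronic energies in the gas phase, counted from the separated molecules, on geometries from B3LYP-D3(BJ)/def2-SVP. Between M06-2X/def2-TZVP and ωB97M-V/def2-TZVP this step's barrier moves by -2.2 kcal/mol: from 8.6 kcal/mol to 6.4 kcal/mol. That move has a median of -1.7 kcal/mol in its class (32 steps computed alike) and runs from -1.9 kcal/mol to -1.0 kcal/mol in eight of ten: this step lies under the lower end of that span. Add the class's median to a barrier at M06-2X/def2-TZVP: in eight of ten or more of these steps the sum lay within 0.7 kcal/mol of the barrier at ωB97M-V/def2-TZVP; on a next step of the class allow for as much. On this step itself 8.6 kcal/mol with the median added gives 6.9 kcal/mol, 0.5 kcal/mol from the 6.4 kcal/mol at ωB97M-V/def2-TZVP: within that allowance; the allowance is the longer of the span's two sides, so a step beyond the span's nearer end can still lie within the allowance; without the median added the miss is 2.2 kcal/mol; this step is itself among the 32 steps counted.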